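What happens when this methylated six-membered ring meets this sulfur-bearing alkene, and how high is the climb?

Let us take it slowly and start with what sits on the reacting atoms in the step as drawn, `C[c:8]1[n:11][cH:4][cH:7][n:1][n:2]1.CS[CH:6]=[CH2:5]>>CS[C@H:6]1[C@H:7]2[CH:4]=[N:11][C@:8](C)([N:2]=[N:1]2)[CH2:5]1`. In the ring, C8 carries the methyl group and stands between two nitrogens, N11 and N2. C7 and C4 each carry one hydrogen. C7 is bonded to N1, C4 is bonded to N11, and N1 is bonded to N2. The ring has six atoms, and three of them are nitrogen. On the alkene, C6 carries the methylthio group and one hydrogen, while C5 is the methylene end.

Now read the drawn product. Two new bonds form, C8-C5 and C7-C6. C5-C6 drops to a single bond. N2-N1 rises to a double bond, and N11-C4 rises to a double bond. C8-N2, C8-N11, N1-C7 and C4-C7 each drop to a single bond. C8 and C7 end up as bridgeheads, linked by three bridges of two atoms each: N2 and N1, N11 and C4, C5 and C6. C8 now has four single bonds, to the methyl group, N11, N2 and C5.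

As drawn, from left to right, this step is a Diels-Alder reaction of an azine with an alkene.

What could one say from the drawings alone? One would expect the ring to act as the electron-poor partner. The forecaster reasoned that its three nitrogens would give it a low-lying acceptor orbital. The forecaster expected the sulfur to push electron density onto C5 and make that end nucleophilic. It reasoned that C8 between its two nitrogens would be the most electron-depleted carbon of the ring. The forecaster concluded that C8-C5 would change before C7-C6. The forecaster expected one stage and no discrete zwitterion, since the gas phase would offer no solvation for one. The forecaster pictured a transition state at the centre of the path. The forecaster expected the methyl on C8 to nudge the barrier upward. It guessed a value for the barrier above the complex as well.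

Now let us turn to the calculation, and to two conventions that we need for reading it. Barriers are counted from the complex of the two partners; unless something else is named they are given in electronic energy, in the gas phase, at B3LYP-D3(BJ)/def2-SVP. By bond order is meant the Wiberg bond order in the IAO basis, by charge the IAO charge.

The two pairs of atoms to watch are C8 with C5 and C7 with C6. Where do they stand at the height of the climb? At 50% of the stretch of the path in which the bonds change the electronic energy at B3LYP-D3(BJ)/def2-SVP in the gas phase is 25.7 kcal/mol above the complex of the two partners, with C8-C5 at 2.02 Å (bond order 0.46), C7-C6 at 2.24 Å (0.33).

Where exactly is the saddle point on this stretch? The transition state lies at 52% of the stretch of the path in which the bonds change. The blind forecast that the transition state would be central holds: judged by how far the bond changes have come, the transition state is central.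

So how high is the climb? It comes out as a 25.7 kcal/mol barrier in electronic energy above the complex of the two partners at B3LYP-D3(BJ)/def2-SVP in the gas phase. Beside it stands a 27.0 kcal/mol barrier in electronic energy above the complex of the two partners at ωB97M-V/def2-TZVP//B3LYP-D3(BJ)/def2-SVP in the gas phase. On the height, the blind forecast of 20.0 kcal/mol for the barrier in electronic energy above the complex of the two partners at B3LYP-D3(BJ)/def2-SVP in the gas phase was 5.7 kcal/mol too low.

Now the sequence of the two new bonds. C8-C5 is half changed at 51% of the stretch of the path in which the bonds change, and C7-C6 is half changed at 62% of that stretch. The blind forecast that C8-C5 would change before C7-C6 along the path has the numbers leaning in its favour: they put C8-C5 ahead, though not by enough on every measure for a firm call.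

And what is the overall shape of the profile? The forecast that the path would run in one stage holds: the path runs in one stage.

Now stay with the same two pairs of atoms and go on along the path. What distances and bond orders do they show next?

At 96% of the stretch of the path in which the bonds change the electronic energy at B3LYP-D3(BJ)/def2-SVP in the gas phase is 3.9 kcal/mol above the complex of the two partners, with C8-C5 at 1.61 Å (bond order 0.90), C7-C6 at 1.75 Å (0.84). At 96% of that stretch the path is not yet at its end: the energy there lies 7.6 kcal/mol above the minimum at the product end of the path. The calculation gives a reaction energy of -3.7 kcal/mol in electronic energy between the minima at the two ends of the path at B3LYP-D3(BJ)/def2-SVP in the gas phase. This step's reaction energy is better taken from ωB97M-V/def2-TZVP, which on the same geometries gives -10.2 kcal/mol.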